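`CO[C:7](=O)[C@:6]1(C)[CH:9]=[CH:1][CH:5]=[C:2]1C(F)F`

Notes on one saddle point, for later. Start with the ring: five carbons, C6, C9, C1, C5 and C2. C6 carries a methyl group and the ester group, whose carbonyl carbon is C7, and it has no hydrogen. Next to it stands C2, doubly bonded to C5 and carrying the difluoromethyl group. The reaction as drawn: `CO[C:7](=O)[C@:6]1(C)[CH:9]=[CH:1][CH:5]=[C:2]1C(F)F>>CO[C:7](=O)[C@:2]1(C(F)F)[C:6](C)=[CH:9][CH:1]=[CH:5]1`.

Reading across, C7-C2 forms and C7-C6 breaks, so the ester group moves from C6 to the neighbouring ring carbon. The methyl group stays on C6 and the difluoromethyl group stays on C2. In the ring, C6-C9 rises to a double bond and C5-C1 rises to a double bond, while C2-C5 drops to a single bond and C1-C9 drops to a single bond.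

As drawn, from left to right, this step is a [1,5]-sigmatropic shift of an acyl group around a cyclopentadiene ring.

How high is the barrier? And what does that number depend on: where the count starts, which level is used, which medium surrounds the molecule?

Energies are given in electronic energy at ωB97M-V/def2-TZVP//B3LYP-D3(BJ)/def2-SVP in the gas phase, unless something else is named, and a barrier is counted from the reactant at its lowest located minimum. For this shift the calculation has a barrier of 31.4 kcal/mol in electronic energy above the reactant at its lowest located minimum at ωB97M-V/def2-TZVP//B3LYP-D3(BJ)/def2-SVP in the gas phase.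

The reactant end of the path is a minimum too, a starting point of its own. From there the same saddle point gives a barrier of 31.6 kcal/mol in electronic energy above the minimum at the reactant end of the path at ωB97M-V/def2-TZVP//B3LYP-D3(BJ)/def2-SVP in the gas phase.

Next question: what do other levels give on the same structures? The barrier in electronic energy above the reactant at its lowest located minimum in the gas phase, always with the saddle point and the minima on both sides as optimised at B3LYP-D3(BJ)/def2-SVP, comes to 29.5 kcal/mol at B3LYP-D3(BJ)/def2-SVP, 27.5 kcal/mol at PBE0-D3(BJ)/def2-TZVP, 30.9 kcal/mol at ωB97X-D/6-311+G(d,p), 30.7 kcal/mol at ωB97X-D/def2-TZVP and 31.4 kcal/mol at ωB97M-V/def2-TZVP.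

Now each shift against the level of the geometries. On the one side, going from B3LYP-D3(BJ)/def2-SVP to PBE0-D3(BJ)/def2-TZVP//B3LYP-D3(BJ)/def2-SVP, in electronic energy in the gas phase, lowers the barrier, counted from the reactant at its lowest located minimum, by 2.0 kcal/mol. On the other side, going from B3LYP-D3(BJ)/def2-SVP to ωB97X-D/6-311+G(d,p)//B3LYP-D3(BJ)/def2-SVP, in electronic energy in the gas phase, raises the barrier, counted from the reactant at its lowest located minimum, by 1.4 kcal/mol, and going from B3LYP-D3(BJ)/def2-SVP to ωB97X-D/def2-TZVP//B3LYP-D3(BJ)/def2-SVP, in electronic energy in the gas phase, raises the barrier, counted from the reactant at its lowest located minimum, by 1.2 kcal/mol.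

Two solvents remain, each in two continuum models. For the first solvent, going from the gas phase to a conductor-like polarizable continuum model of acetonitrile at B3LYP-D3(BJ)/def2-SVP, in electronic energy, raises the barrier, counted from the reactant at its lowest located minimum, by 1.5 kcal/mol, and going from the gas phase to the SMD (solvation model based on density) continuum model of acetonitrile at B3LYP-D3(BJ)/def2-SVP, in electronic energy, raises the barrier, counted from the reactant at its lowest located minimum, by 1.6 kcal/mol. For the second solvent, going from the gas phase to a conductor-like polarizable continuum model of toluene at B3LYP-D3(BJ)/def2-SVP, in electronic energy, moves the barrier, counted from the reactant at its lowest located minimum, by 0.8 kcal/mol, which counts as about the same, and going from the gas phase to the SMD (solvation model based on density) continuum model of toluene at B3LYP-D3(BJ)/def2-SVP, in electronic energy, moves the barrier, counted from the reactant at its lowest located minimum, by 0.8 kcal/mol, which counts as about the same.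

Where does the step lead? The step has a -0.5 kcal/mol reaction energy in electronic energy between the minima at the two ends of the path at ωB97M-V/def2-TZVP//B3LYP-D3(BJ)/def2-SVP in the gas phase. The step shows a -0.6 kcal/mol reaction energy in electronic energy between the minima at the two ends of the path at B3LYP-D3(BJ)/def2-SVP in the gas phase.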